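`C/[N+:2]([O-:6])=[CH:8]/C1CC1.FC(F)C[C:1]#[CH:5]>>C[N:2]1[O:6][C:1](CC(F)F)=[CH:5][C@@H:8]1C1CC1`

`C/[N+:2]([O-:6])=[CH:8]/C1CC1.FC[C:1]#[CH:5]>>C[N:2]1[O:6][C:1](CF)=[CH:5][C@@H:8]1C1CC1`

The pair shown is made of two reactions of a single class: from left to right as drawn, a 1,3-dipolar cycloaddition of a nitrone to an alkyne each time.

Both reactions start from the same nitrone, in which N2 carries a methyl group and a formal positive charge, O6 a formal negative charge, and C8 a cyclopropyl group and a hydrogen. Its partner in each reaction is a terminal alkyne, with a hydrogen on C5 and a methylene carbon on C1. The right-hand side of each reaction is one molecule, built on a five-membered ring of N2, O6, C1, C5 and C8. This ring holds two bonds absent from the left-hand side: C8-C5 forms and O6-C1 forms. C8-N2 drops to a single bond, the triple bond C5-C1 is a double bond on the right-hand side, and the formal charges on N2 and O6 are gone. The one group that is changed stands on the methylene carbon: in the difluoromethyl member this carbon bears a difluoromethyl group, in the fluoro member a fluorine atom. On the left-hand side this group is one carbon away from C1, with that methylene carbon between them. On the right-hand side it has the same position relative to C1, now a ring atom, and lies outside the ring.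

At neither level is a structure relaxed again: reactants and products stand as optimised at B3LYP-D3(BJ)/def2-SVP; gas phase and electronic energy are common to the four reaction energies; which member has the lower, that is the more negative, reaction energy is said only for differences above 1.0 kcal/mol; one definition serves both members: right-hand side less left-hand side, taken between the separate, relaxed molecules of the two sides. For the reaction energy at B3LYP/def2-SVP the calculation returns -43.4 kcal/mol for the difluoromethyl member and -44.8 kcal/mol for the fluoro member: a difference of 1.4 kcal/mol, and the fluoro member lies lower. Taken at B3LYP-D3(BJ)/def2-SVP, the reaction energy is -51.3 kcal/mol in the difluoromethyl member's case and -51.7 kcal/mol in the fluoro member's: a difference of 0.4 kcal/mol, too close to call. The difference, the fluoro member's reaction energy less the difluoromethyl member's, is what a formal exchange would cost or give: the fluoro member's reaction forwards together with the difluoromethyl member's backwards. Putting B3LYP-D3(BJ)/def2-SVP in place of B3LYP/def2-SVP shifts the difluoromethyl member's reaction energy by -7.9 kcal/mol and the fluoro member's by -6.9 kcal/mol; the difference between the two changes by 1.0 kcal/mol, from -1.4 kcal/mol to -0.4 kcal/mol. For 301 pairs from 307 reactions of the class, the median sizes are 6.6 kcal/mol for the shift of a reaction energy and 0.6 kcal/mol for the change of a difference; in eight pairs out of ten the change stays at 1.3 kcal/mol or less; a lower member can be named at B3LYP/def2-SVP in 211 pairs: at B3LYP-D3(BJ)/def2-SVP the same member is lower in 178, the other in none, and the call is too close in 33; this pair was itself counted. Looking ahead to the next pair of this class, estimate the difference at B3LYP-D3(BJ)/def2-SVP by the one at B3LYP/def2-SVP; eight times out of ten the two lie within 1.3 kcal/mol; the ranking is kept in 178 of 211 ranked pairs; the 0.6 kcal/mol of a difference compares with 6.6 kcal/mol for a reaction energy on its own: at least double; the accuracy of either level is not what these counts test. The rule, applied to this pair, misses by 1.0 kcal/mol, within the 1.3 kcal/mol allowed; and a ranking is possible at B3LYP/def2-SVP (the fluoro member lower) but not at B3LYP-D3(BJ)/def2-SVP.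

How often such an estimate holds was counted on some computed cases of the class; for further cases it may hold less often.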